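`N#Cc1ccc([CH:5]=[CH2:3])cc1.FC(F)(F)[C:7](=[O:9])[O:8][OH:6]`

Start with what sits where. C5 carries the aryl ring with its cyano group in the para position, while C3 is a bare methylene end. On the other molecule O6 carries H6 and is tied to O8. O8 sits on C7, the carbonyl carbon, which also holds O9 and the trifluoromethyl group.

The reaction as drawn is `N#Cc1ccc([CH:5]=[CH2:3])cc1.FC(F)(F)[C:7](=[O:9])[O:8][OH:6]>>N#Cc1ccc([C@H:5]2[CH2:3][O:6]2)cc1.FC(F)(F)[C:7]([OH:9])=[O:8]`. As drawn, from left to right, this step is an epoxidation of an alkene by a peracid (the Prilezhaev reaction). Reading the two sides, O6 ends up on both alkene carbons: C3-O6 and C5-O6 form, O6-O8 and O6-H6 break, and H6-O9 forms.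

The forecaster pictured O6 going over to both alkene carbons in one move. It reasoned that the height of the barrier would depend on the electrophilic pull of O6 and the nucleophilic strength of the double bond. The forecaster argued that the trifluoromethyl group would drain electron density from the peroxide link and sharpen O6 as an electrophile. The aryl ring should feed the double bond, and the cyano group should pull against it. The forecaster concluded that the activated peracid would outweigh the cyano group's drag on the barrier. For the reaction energy, the forecaster reasoned that a weak oxygen-oxygen bond would give way to two strong carbon-oxygen bonds, while a carbon-carbon pi bond would be lost. It expected that exchange to release energy, and the new ring should give back only part of it.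

Now for the numbers. The setting, unless another is named: electronic energy, ωB97M-V/def2-TZVP//B3LYP-D3(BJ)/def2-SVP, the gas phase, with a barrier measured from the separated molecules. The climb to the saddle point comes out as a 19.5 kcal/mol barrier in electronic energy above the separated molecules at ωB97M-V/def2-TZVP//B3LYP-D3(BJ)/def2-SVP in the gas phase. As for the height of that climb, the blind forecast of 12.0 kcal/mol for the barrier in electronic energy above the separated molecules at ωB97M-V/def2-TZVP//B3LYP-D3(BJ)/def2-SVP in the gas phase turned out 7.5 kcal/mol too low.

The same saddle point can be quoted in other kinds of energy, and the first correction is the zero-point energy. Going from electronic energy to electronic energy with zero-point energy at B3LYP-D3(BJ)/def2-SVP in the gas phase moves the barrier, counted from the separated molecules, by 0.0 kcal/mol: the two values count as about the same. Enthalpy brings a 19.6 kcal/mol barrier in enthalpy above the separated molecules at ωB97M-V/def2-TZVP//B3LYP-D3(BJ)/def2-SVP in the gas phase. Free energy comes next, with a 30.3 kcal/mol barrier in free energy (harmonic, 1 atm) above the separated molecules at ωB97M-V/def2-TZVP//B3LYP-D3(BJ)/def2-SVP in the gas phase. Going from electronic energy to free energy (harmonic, 1 atm) at B3LYP-D3(BJ)/def2-SVP in the gas phase raises the barrier, counted from the separated molecules, by 10.8 kcal/mol.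

The treatment of low modes after Grimme gives each vibration an entropy between that of a harmonic oscillator and that of a free rotor, the softer the vibration the closer to the rotor, and it leaves zero-point energy and enthalpy harmonic. Treated that way, the step shows a 32.5 kcal/mol barrier in free energy (low modes after Grimme, 1 atm) above the separated molecules at ωB97M-V/def2-TZVP//B3LYP-D3(BJ)/def2-SVP in the gas phase.

The last choice is the standard state. The harmonic count then comes to a 28.4 kcal/mol barrier in free energy (harmonic, 1 M) above the separated molecules at ωB97M-V/def2-TZVP//B3LYP-D3(BJ)/def2-SVP in the gas phase. With low modes treated after Grimme, the count stands at a 30.6 kcal/mol barrier in free energy (low modes after Grimme, 1 M) above the separated molecules at ωB97M-V/def2-TZVP//B3LYP-D3(BJ)/def2-SVP in the gas phase.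

What remains is where the step leads. The path ends with a reaction energy that comes to -54.2 kcal/mol in electronic energy between the minima at the two ends of the path at ωB97M-V/def2-TZVP//B3LYP-D3(BJ)/def2-SVP in the gas phase. The geometry method gives a reaction energy that comes to -53.8 kcal/mol in electronic energy between the minima at the two ends of the path at B3LYP-D3(BJ)/def2-SVP in the gas phase. The calculation also has a reaction energy that comes to -52.0 kcal/mol in electronic energy between the separate, relaxed molecules of the two sides at ωB97M-V/def2-TZVP//B3LYP-D3(BJ)/def2-SVP in the gas phase. The blind forecast of -58.0 kcal/mol for the reaction energy in electronic energy between the separate, relaxed molecules of the two sides at ωB97M-V/def2-TZVP//B3LYP-D3(BJ)/def2-SVP in the gas phase turned out 6.0 kcal/mol too low.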